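Question: for the fragmentation of `C#[C:3][CH2:2][C:7](C)(C)[C:6](C)=O` into `C[C:7](C)=[CH2:2]` and `C#[C:3][C:6](C)=O`, how high is the barrier, how long are the two breaking bonds at the saddle point, and where does the transition state lie?

The forecaster thought at once of a four-centre exchange among C2, C3, C6 and C7. It reasoned that such an exchange has no favourable orbital arrangement. It reasoned also that no hydrogen is there to mediate the transfer, so the barrier should come close to the cost of breaking one carbon-carbon bond. The forecaster judged C7-C6 to be the weaker of the two breaking bonds, because it thought that both the tertiary centre and the acyl fragment would stabilise radical or ionic character. That bond was therefore expected to be largely broken at the transition state. The forecaster argued that C2-C3 is a bond to an sp carbon and should be strong. It expected that bond to be stretched less, with the alkynyl group bridging toward the acyl carbon through its pi system. The forecaster assumed both bonds to be strongly stretched and the reaction to cost energy, so the transition state should be late.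

What can be read off the drawn structures is this. In the reactant C3 is bonded to C2, C2 to C7, and C7 to C6, the carbonyl carbon. In the products C6-C3 is a new bond, C7-C6 is lost, C2-C3 is lost, and C7-C2 rises to a double bond. The reacting atoms form a ring of four atoms at the transition state.

The RGD1 data set reports no path followed from this saddle point at a DFT level; it assigned the saddle point to this reaction with a trained classifier. The saddle point and the energies are the set's: electronic energies at B3LYP-D3/TZVP in the gas phase, each side as the set optimised it, each molecule on its own. Ours, at B3LYP-D3(BJ)/def2-SVP on the set's geometries, are the bond orders (Wiberg, IAO basis) and the IAO charges.

The geometry comes before the energies. The optimised saddle point has a C7-C6 distance of 1.85 Å at the transition state. On this distance, the forecast of 2.45 Å for C7-C6 is 0.60 Å longer than the calculated value. The other breaking bond appears with a C2-C3 distance of 1.92 Å. The forecast of 2.00 Å for C2-C3 is 0.08 Å longer than the calculated value and counts as a hit. Set side by side, C2-C3 at the transition state, 1.92 Å, is longer than C7-C6, 1.85 Å. The forecast that C2-C3 would be stretched less than C7-C6 does not hold. The new bond is found with a C6-C3 distance of 1.65 Å at the transition state.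

The bond orders say how much of each change is present in this one picture. For the new bond, C6-C3 has made 68% of its change in bond order. For the two breaking bonds, C7-C6 has made 40% of its change in bond order, and C2-C3 has made 58% of its change in bond order. C6-C3 is further along than C7-C6 at the transition state. The fourth bond of the ring shows up as C7-C2 with a bond order of 1.18 at the transition state. Over the whole set, the three forming and breaking bonds have made 55% of their change in bond order on average. As to where the saddle point lies, the blind forecast that the transition state would be late does not hold: the transition state is central.

Now the energies. Between reactant and products the calculation finds a 23.0 kcal/mol reaction energy. For the way back there is a reverse barrier above the separate products that comes to 63.4 kcal/mol. The forward direction has a barrier of 86.4 kcal/mol above the reactant. Here the blind forecast of 95.0 kcal/mol for the barrier lies 8.6 kcal/mol over the calculated value.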